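`C[C:6](=[N:9]C/[N:5]=[CH:2]\O)[CH3:8]`

I start with the bonds. C2-H8 forms. N9-N5 forms. C8-H8 breaks. That makes two new bonds and one lost bond in a single step.

Now I read the starting structure, `C[C:6](=[N:9]C/[N:5]=[CH:2]\O)[CH3:8]`. C6 carries a double bond to N9 and two methyl groups, and one of these is C8 with H8 on it. N9 is tied through a methylene carbon to N5. N5 is doubly bonded to C2, and C2 bears the hydroxyl group.

What must the remaining bonds do? C8-C6 rises to a double bond. C6-N9 drops to a single bond. C2-N5 drops to a single bond. I check that against the product, `C[C:6]([N:9]1C[N:5]1[CH2:2]O)=[CH2:8]`. N9, the methylene carbon and N5 now make a ring of three atoms. C2 has become a hydroxymethyl carbon on N5. C6 is an alkene carbon on N9. The bookkeeping closes.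

At the saddle point the reacting atoms form a ring of six atoms: C2, H8, C8, C6, N9, N5. I commit to that picture and go on.

The saddle point and the minima on both sides of it were optimised at B3LYP-D3(BJ)/def2-SVP. Every other level here is a single point on those structures. One convention before any energy: unless something else is named, an energy here is an electronic energy at B3LYP-D3(BJ)/def2-SVP in the gas phase, and a barrier is counted from the minimum at the reactant end of the path.

How high is the barrier at the level of the geometries? What does each other level make of it? The starting value is a 65.7 kcal/mol barrier in electronic energy above the minimum at the reactant end of the path at B3LYP-D3(BJ)/def2-SVP in the gas phase. For the second level the calculation finds a 66.9 kcal/mol barrier in electronic energy above the minimum at the reactant end of the path at B3LYP/def2-SVP//B3LYP-D3(BJ)/def2-SVP in the gas phase. Next in my order of levels stands a 70.0 kcal/mol barrier in electronic energy above the minimum at the reactant end of the path at M06-2X/def2-TZVP//B3LYP-D3(BJ)/def2-SVP in the gas phase. The fourth level yields a 70.2 kcal/mol barrier in electronic energy above the minimum at the reactant end of the path at ωB97M-V/def2-TZVP//B3LYP-D3(BJ)/def2-SVP in the gas phase.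

And where does the product end of the path lie? I take the same order. For the level of the geometries I note a reaction energy in electronic energy between the minima at the two ends of the path at B3LYP-D3(BJ)/def2-SVP in the gas phase that comes to 51.3 kcal/mol. The second level has a reaction energy in electronic energy between the minima at the two ends of the path at B3LYP/def2-SVP//B3LYP-D3(BJ)/def2-SVP in the gas phase that comes to 52.0 kcal/mol. Then I find a reaction energy in electronic energy between the minima at the two ends of the path at M06-2X/def2-TZVP//B3LYP-D3(BJ)/def2-SVP in the gas phase that comes to 47.4 kcal/mol. The list ends with a reaction energy in electronic energy between the minima at the two ends of the path at ωB97M-V/def2-TZVP//B3LYP-D3(BJ)/def2-SVP in the gas phase that comes to 50.1 kcal/mol.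

Now the shifts of the barrier, one at a time. For the dispersion term: at B3LYP-D3(BJ)/def2-SVP, in electronic energy, the D3(BJ) dispersion term lowers the barrier, counted from the minimum at the reactant end of the path, by 1.2 kcal/mol. For the third level: in electronic energy in the gas phase, the change from B3LYP-D3(BJ)/def2-SVP to M06-2X/def2-TZVP//B3LYP-D3(BJ)/def2-SVP raises the barrier, counted from the minimum at the reactant end of the path, by 4.3 kcal/mol. For the fourth: in electronic energy in the gas phase, the change from B3LYP-D3(BJ)/def2-SVP to ωB97M-V/def2-TZVP//B3LYP-D3(BJ)/def2-SVP raises the barrier, counted from the minimum at the reactant end of the path, by 4.5 kcal/mol.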